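What happens to the bonds in `C[C:6]#[N+:9][O-:1].C[C:4](C)=[S:7]>>C[C:6]1=[N:9][O:1][C:4](C)(C)[S:7]1`, where along the path does its transition state lie, and how high is its barrier?

Two bonds form, C6-S7 and O1-C4. No drawn connection between atoms breaks outright: S7-C4 drops to a single bond and C6-N9 drops to a double bond. As drawn, from left to right, this step is a 1,3-dipolar cycloaddition of a nitrile oxide to a thiocarbonyl group. Partner A is `C[C:6]#[N+:9][O-:1]`, which bears O1, C6 and N9, and partner B is `C[C:4](C)=[S:7]`, which bears C4 and S7.

In the drawing, C6 is joined to N9 by a triple bond, N9 bears the positive formal charge and O1 the negative one, and S7 is joined to C4 by a double bond. C6 carries one methyl group and C4 carries two. C6 and O1 are the ends of the chain in partner A, with N9 between them. They attach to S7 and C4 respectively, the two atoms of the double bond in partner B. The product is a ring of five atoms, running C6, N9, O1, C4, S7, and it carries neither formal charge.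

Three questions are now open. How far has each new bond come at the transition state? Which partner gives electrons to the other? What does it cost to bend each partner into the shape it has there?

The optimised saddle point has a single imaginary frequency of 325i cm-1 and lengths of 2.47 Å for C6-S7 and 2.30 Å for O1-C4 at the transition state. The finished ring has C6-S7 at 1.78 Å at the product end of the path and O1-C4 at 1.44 Å.

For the progress of each bond, the bond orders are of Wiberg's kind, in the IAO basis and the charges are IAO charges, at B3LYP-D3(BJ)/def2-SVP. C6-S7 has made 25% of its change in bond order at the transition state, and O1-C4 has made 24% of its change in bond order. At the transition state, C6-S7 and O1-C4 are about equally far along, with a synchronicity of 0.98 at the transition state. Within the partners, the saddle point has a bond order of 2.18 for C6-N9 at the transition state, a bond order of 1.58 for S7-C4 and a bond order of 1.38 for N9-O1.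

Where between reactants and product does this structure lie? This is an early transition state, and along the path the bonds change in one stage.

Which partner gives electrons? In the calculation, partner A has given up 0.04 e of charge at the transition state, and partner B has taken up 0.04 e of charge at the transition state.

The remaining questions concern energies, and unless something else is named, an energy here is an electronic energy at ωB97M-V/def2-TZVP on geometries from B3LYP-D3(BJ)/def2-SVP in the gas phase and a barrier is counted from the separated molecules. Among the frontier orbitals, the gap from the HOMO of partner A to the LUMO of partner B at B3LYP-D3(BJ)/def2-SVP, 5.0 eV, is smaller than the gap from the HOMO of partner B to the LUMO of partner A at B3LYP-D3(BJ)/def2-SVP, 6.6 eV.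

What does the bending cost? The electronic distortion energy of partner A at B3LYP-D3(BJ)/def2-SVP in the gas phase, 13.2 kcal/mol, is larger than that of partner B, 3.3 kcal/mol. Set against this cost stands an electronic interaction energy of -16.3 kcal/mol between the two distorted partners at the transition state at B3LYP-D3(BJ)/def2-SVP in the gas phase.

How high is the barrier? In the calculation, level after level on the same structures (the saddle point and the minima on both sides, from B3LYP-D3(BJ)/def2-SVP), the barrier in electronic energy above the separated molecules in the gas phase reads 2.5 kcal/mol at PBE0-D3(BJ)/def2-TZVP, 4.0 kcal/mol at ωB97X-D/def2-SVP and 3.7 kcal/mol at ωB97M-V/def2-TZVP.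

Where does the step end? The computed path closes with a -47.6 kcal/mol reaction energy in electronic energy between the separate, relaxed molecules of the two sides at ωB97M-V/def2-TZVP//B3LYP-D3(BJ)/def2-SVP in the gas phase.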